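`COc1ccc([N:9]=[N+:2]=[N-:3])cc1.O=C[CH:8]=[CH2:4]`

Five reacting atoms make up the ring at the saddle point of this step, N9, N2, N3, C8 and C4, and this is the reaction they belong to: `COc1ccc([N:9]=[N+:2]=[N-:3])cc1.O=C[CH:8]=[CH2:4]>>COc1ccc([N:9]2[N:2]=[N:3][C@H:8](C=O)[CH2:4]2)cc1`. The step drawn here, read from left to right, is a 1,3-dipolar cycloaddition of an azide to an alkene.

I read the drawing the way I read any scheme. The azide `COc1ccc([N:9]=[N+:2]=[N-:3])cc1` carries its methoxy-bearing aryl ring on N9, and N3 is its free end. In `[CH2:4]=[CH:8]C=O` the aldehyde group stands on C8, and C4 is the methylene end of the double bond. Two bonds form, N9-C4 and N3-C8, and they close a five-membered ring in the product. In the same step C4-C8 drops to a single bond, and N9-N2 drops to a single bond. At the saddle point the shape is s-cis, with the oxygen of the non-reacting carbonyl group on the same side of its bond to C8 as the double bond C4-C8.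

The saddle point and the minima on both sides were optimised at B3LYP-D3(BJ)/def2-SVP, and every other level in this text is a single point on those geometries. A barrier I read in a paper is always a barrier at some level. So how high is this one, and how far does the number differ from level to level? What follows is electronic energy at B3LYP-D3(BJ)/def2-SVP in the gas phase, with each barrier counted from the separated molecules, wherever nothing else is named.

Take the shifts one stop at a time, starting from the geometry's own level. The first stop keeps the basis set of that level, and here going from B3LYP-D3(BJ)/def2-SVP to B3LYP/def2-SVP//B3LYP-D3(BJ)/def2-SVP, in electronic energy in the gas phase, raises the barrier, counted from the separated molecules, by 6.4 kcal/mol. The second stop keeps the name of the first and takes another basis set, and here going from B3LYP-D3(BJ)/def2-SVP to B3LYP/6-31G(d)//B3LYP-D3(BJ)/def2-SVP, in electronic energy in the gas phase, raises the barrier, counted from the separated molecules, by 5.3 kcal/mol (this shift includes the effect of dropping the dispersion correction). The third stop takes another functional on the original basis set, and there going from B3LYP-D3(BJ)/def2-SVP to PBE0-D3(BJ)/def2-SVP//B3LYP-D3(BJ)/def2-SVP, in electronic energy in the gas phase, moves the barrier, counted from the separated molecules, by 0.6 kcal/mol: the two values count as about the same. The fourth stop takes one more functional on that basis set, and there going from B3LYP-D3(BJ)/def2-SVP to ωB97X-D/def2-SVP//B3LYP-D3(BJ)/def2-SVP, in electronic energy in the gas phase, raises the barrier, counted from the separated molecules, by 3.5 kcal/mol. The last stop has a different functional and a different basis set, and there going from B3LYP-D3(BJ)/def2-SVP to M06-2X/6-311+G(d,p)//B3LYP-D3(BJ)/def2-SVP, in electronic energy in the gas phase, raises the barrier, counted from the separated molecules, by 5.0 kcal/mol.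

Now the barriers themselves, in the same order of stops. The starting point is a barrier that comes to 10.4 kcal/mol in electronic energy above the separated molecules at B3LYP-D3(BJ)/def2-SVP in the gas phase. The first two stops show a barrier that comes to 16.8 kcal/mol in electronic energy above the separated molecules at B3LYP/def2-SVP//B3LYP-D3(BJ)/def2-SVP in the gas phase and a barrier that comes to 15.7 kcal/mol in electronic energy above the separated molecules at B3LYP/6-31G(d)//B3LYP-D3(BJ)/def2-SVP in the gas phase. The next two show a barrier that comes to 9.8 kcal/mol in electronic energy above the separated molecules at PBE0-D3(BJ)/def2-SVP//B3LYP-D3(BJ)/def2-SVP in the gas phase and a barrier that comes to 13.9 kcal/mol in electronic energy above the separated molecules at ωB97X-D/def2-SVP//B3LYP-D3(BJ)/def2-SVP in the gas phase. The last stop shows a barrier that comes to 15.4 kcal/mol in electronic energy above the separated molecules at M06-2X/6-311+G(d,p)//B3LYP-D3(BJ)/def2-SVP in the gas phase.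

That leaves the far end of the step, the product `COc1ccc(N2C[C@@H](C=O)N=N2)cc1` against the two starting molecules, and what each stop makes of it. The geometry's own level has a reaction energy of -25.0 kcal/mol in electronic energy between the separate, relaxed molecules of the two sides at B3LYP-D3(BJ)/def2-SVP in the gas phase. The first stop has a reaction energy of -19.1 kcal/mol in electronic energy between the separate, relaxed molecules of the two sides at B3LYP/def2-SVP//B3LYP-D3(BJ)/def2-SVP in the gas phase. The second stop has a reaction energy of -20.2 kcal/mol in electronic energy between the separate, relaxed molecules of the two sides at B3LYP/6-31G(d)//B3LYP-D3(BJ)/def2-SVP in the gas phase. The third stop has a reaction energy of -33.2 kcal/mol in electronic energy between the separate, relaxed molecules of the two sides at PBE0-D3(BJ)/def2-SVP//B3LYP-D3(BJ)/def2-SVP in the gas phase. The fourth stop has a reaction energy of -32.0 kcal/mol in electronic energy between the separate, relaxed molecules of the two sides at ωB97X-D/def2-SVP//B3LYP-D3(BJ)/def2-SVP in the gas phase. The last stop has a reaction energy of -27.9 kcal/mol in electronic energy between the separate, relaxed molecules of the two sides at M06-2X/6-311+G(d,p)//B3LYP-D3(BJ)/def2-SVP in the gas phase.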